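`C[Si](C)(C)OC[C@:1]1(F)[N:7]=[N:6]1>>C[Si](C)(C)OC[C:1]F.[N:7]#[N:6]`

`CC(C)(C)OC[C@@:1]1(F)[N:7]=[N:6]1>>CC(C)(C)OC[C:1]F.[N:7]#[N:6]`

As drawn, from left to right, either reaction is a loss of dinitrogen from a diazirine to a carbene.

Same core in the trimethylsiloxy member and the tert-butoxy member: each reactant is a diazirine, a three-membered ring of one carbon and two nitrogens. The ring carbon is C1, and the ring nitrogens are N6 and N7, joined to each other by a double bond. C1 also carries a fluorine and a methylene carbon. The bond changes are identical in the two reactions: C1-N7 breaks, C1-N6 breaks, and no bond forms. N7-N6 is drawn double in the ring and triple in the product. The one group that is changed stands on the methylene carbon: a trimethylsiloxy group in the trimethylsiloxy member, a tert-butoxy group in the tert-butoxy member. Each group is bonded through its oxygen, which carries a silicon with three methyl groups in the first case and a carbon with three methyl groups in the second. The group sits further off from the reacting atoms, with the methylene carbon between it and C1. The products in each case are dinitrogen, from N6 and N7, and a carbene centred on C1, which keeps its fluorine and its methylene carbon.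

No structure is optimised anew for either level: the geometries are those of B3LYP-D3(BJ)/def2-SVP; a barrier means, for both members, the height above the reactant at its lowest located minimum; the kind of energy and the medium stay the same throughout: electronic energy, in the gas phase; at 1.0 kcal/mol or less a gap counts as too close to call.

At B3LYP/def2-SVP the calculation gives 34.9 kcal/mol for the trimethylsiloxy member and 37.1 kcal/mol for the tert-butoxy member; between the two lies a gap of 2.2 kcal/mol, the trimethylsiloxy member being the lower.

The trimethylsiloxy member's barrier stands at 34.2 kcal/mol and the tert-butoxy member's at 36.8 kcal/mol at B3LYP-D3(BJ)/def2-SVP: the trimethylsiloxy member has the lower one, by 2.6 kcal/mol.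

Set against B3LYP/def2-SVP, B3LYP-D3(BJ)/def2-SVP moves the trimethylsiloxy member's barrier by -0.7 kcal/mol and the tert-butoxy member's by -0.3 kcal/mol; with its sign, as the tert-butoxy member's barrier less the trimethylsiloxy member's, the gap reads +2.2 kcal/mol and then +2.6 kcal/mol: a move of 0.4 kcal/mol.

For the 102 pairs counted in this class, which 78 reactions make up, a barrier's move has a median size of 0.5 kcal/mol, a gap's move one of 0.4 kcal/mol, and eight of ten gaps move by no more than 0.7 kcal/mol; among the 61 pairs with a called gap at B3LYP/def2-SVP the order is the same at B3LYP-D3(BJ)/def2-SVP for 55, the other way round for none and too close to call for 6; this pair is among those counted.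

Should a further pair of this class come up, take the gap at B3LYP/def2-SVP as the estimate of the gap at B3LYP-D3(BJ)/def2-SVP, usually to within 0.7 kcal/mol; a single barrier moves further, though by less than twice as much: 0.5 kcal/mol in the median against 0.4 kcal/mol; none of these numbers says how accurate either level is.

The gap of this pair moves by 0.4 kcal/mol, which lies within the 0.7 kcal/mol of eight in ten; the order of the two holds, with the trimethylsiloxy member the lower at B3LYP/def2-SVP as at B3LYP-D3(BJ)/def2-SVP.

How often such an estimate holds was counted on some computed cases of the class; for further cases it may hold less often.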